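`C[C:2](C)=[C:1](N)[CH:9]=[C:4](N)N`

A: Take the ring of the four reacting atoms at the saddle point, C2, C1, C9 and C4, in this step: `C[C:2](C)=[C:1](N)[CH:9]=[C:4](N)N>>C[C:2]1(C)[C:1](N)=[CH:9][C:4]1(N)N`.

B: Read it from the structures. What is bonded to what on the left?

A: An open chain. C2 carries two methyl groups and is double-bonded to C1. C1 carries one amino group and is joined by a single bond to C9. C9 is double-bonded to C4, which carries two amino groups.

B: And on the right?

A: C4 is bonded to C2, so a four-membered ring closes. The new bond is C4-C2. C1-C2 drops to a single bond, C1-C9 rises to a double bond, and C4-C9 drops to a single bond.

B: Where do the geometries come from?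

A: The saddle point and the minima on both sides were optimised at B3LYP-D3(BJ)/def2-SVP. Every other level is a single point on those geometries.

B: Then two questions are open. How high is the barrier at each level, and how far does each number stand from the one at the level of the geometries?

A: Barriers come first. Barriers are counted from the minimum at the reactant end of the path; unless something else is named they are given in electronic energy, in the gas phase, at B3LYP-D3(BJ)/def2-SVP. For this step the calculation gives a barrier of 39.4 kcal/mol in electronic energy above the minimum at the reactant end of the path at B3LYP-D3(BJ)/def2-SVP in the gas phase.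

B: And the first single point?

A: That single point yields a barrier of 40.8 kcal/mol in electronic energy above the minimum at the reactant end of the path at B3LYP/def2-SVP//B3LYP-D3(BJ)/def2-SVP in the gas phase.

B: The next single point?

A: Here the step has a barrier of 43.4 kcal/mol in electronic energy above the minimum at the reactant end of the path at M06-2X/def2-TZVP//B3LYP-D3(BJ)/def2-SVP in the gas phase.

B: And the last one?

A: This single point yields a barrier of 41.8 kcal/mol in electronic energy above the minimum at the reactant end of the path at ωB97M-V/def2-TZVP//B3LYP-D3(BJ)/def2-SVP in the gas phase.

B: What of the energy between the two ends of the path, taking the levels in the same order?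

A: The geometries' own calculation gives a 19.6 kcal/mol reaction energy in electronic energy between the minima at the two ends of the path at B3LYP-D3(BJ)/def2-SVP in the gas phase. Next stands a 20.6 kcal/mol reaction energy in electronic energy between the minima at the two ends of the path at B3LYP/def2-SVP//B3LYP-D3(BJ)/def2-SVP in the gas phase. Then comes a 17.9 kcal/mol reaction energy in electronic energy between the minima at the two ends of the path at M06-2X/def2-TZVP//B3LYP-D3(BJ)/def2-SVP in the gas phase. The last single point yields a 15.3 kcal/mol reaction energy in electronic energy between the minima at the two ends of the path at ωB97M-V/def2-TZVP//B3LYP-D3(BJ)/def2-SVP in the gas phase.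

B: Back to the barrier. How far does each single point stand from the level of the geometries, in the same order?

A: In electronic energy in the gas phase, the change from B3LYP-D3(BJ)/def2-SVP to B3LYP/def2-SVP//B3LYP-D3(BJ)/def2-SVP raises the barrier, counted from the minimum at the reactant end of the path, by 1.4 kcal/mol.

B: The next one?

A: In electronic energy in the gas phase, the change from B3LYP-D3(BJ)/def2-SVP to M06-2X/def2-TZVP//B3LYP-D3(BJ)/def2-SVP raises the barrier, counted from the minimum at the reactant end of the path, by 4.0 kcal/mol.

B: And the last?

A: In electronic energy in the gas phase, the change from B3LYP-D3(BJ)/def2-SVP to ωB97M-V/def2-TZVP//B3LYP-D3(BJ)/def2-SVP raises the barrier, counted from the minimum at the reactant end of the path, by 2.4 kcal/mol.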